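Bonds to make and break in `C[C:3]#[N+:2][C-:7](Oc1ccccc1)[CH:4]=[CH2:5]>>C[C:3]1=[N:2][C:7](Oc2ccccc2)=[CH:4][CH2:5]1`: C3-C5 is the one to make, and no bond breaks outright. The step drawn here, read from left to right, is a 1,5-electrocyclisation of a C-vinyl nitrile ylide.

Start with the reactant. It is an open chain with formal charges on neighbouring atoms: plus on N2, minus on C7. C3 carries a methyl group and is triply bonded to N2. C7 is bonded to N2 and carries two substituents, a phenoxy group through its oxygen and a vinyl group through C4. That vinyl group is C4, with one hydrogen, double-bonded to C5, a methylene end with two hydrogens. C3 and C5 are the two ends of the reacting chain, which runs C3, N2, C7, C4, C5, five atoms in all.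

C3-C5 forms as the new bond and closes the ring. C4-C5 drops to a single bond. C7-C4 rises to a double bond. C7-N2 is drawn as a single bond on both sides. The product is a neutral five-membered ring of N2 and four carbons, with no formal charges left. In it C3 keeps its methyl group and bears a double bond to N2 and a single bond to C5, C5 is a ring methylene, C4 keeps its one hydrogen, and C7 keeps the phenoxy group. The methyl group and the phenyl ring of the phenoxy group are spectators in the drawing: none of their bonds is among those that change.

The geometries come from B3LYP-D3(BJ)/def2-SVP; the barriers, electronic energies in the gas phase, count from the reactant at its lowest located minimum. At B3LYP-D3(BJ)/def2-SVP this step's barrier is 11.6 kcal/mol, at ωB97M-V/def2-TZVP 9.1 kcal/mol: a move by -2.5 kcal/mol. For that change the class's median is -2.7 kcal/mol over 39 steps computed alike; eight of ten lie between -3.3 kcal/mol and -2.3 kcal/mol; this step lies inside that span. In eight of ten or more of these steps the class's median, added to the barrier at B3LYP-D3(BJ)/def2-SVP, gave the barrier at ωB97M-V/def2-TZVP to within 0.6 kcal/mol: on a next step of the class computed alike allow for that much. For this step too the sum came within the allowance: 8.9 kcal/mol, 0.2 kcal/mol from its barrier at ωB97M-V/def2-TZVP; with nothing added the two barriers lie 2.5 kcal/mol apart; this step is itself among the 39 steps counted.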